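`Fc1ccc([C:2]#[N+:5][O-:3])cc1.FC(F)(F)[C:8]#[CH:4]>>Fc1ccc(-[c:2]2[n:5][o:3][cH:4][c:8]2C(F)(F)F)cc1`

`Clc1ccccc1[C:2]#[N+:5][O-:3].FC(F)(F)[C:8]#[CH:4]>>FC(F)(F)[c:8]1[c:2](-c2ccccc2Cl)[n:5][o:3][cH:4]1`

The two reactions shown share their class: either one, taken from left to right as drawn, is a 1,3-dipolar cycloaddition of a nitrile oxide to an alkyne.

Each reaction starts from the same alkyne, with hydrogen on C4 and the trifluoromethyl group on C8, and from a nitrile oxide whose chain runs C2, N5, O3, with the formal positive charge on N5 and the formal negative charge on O3. In the 4-fluorophenyl member and in the 2-chlorophenyl member alike, the left-hand side is these two molecules, and the right-hand side is a single molecule with a five-membered ring whose atoms run C2, N5, O3, C4, C8. The right-hand side has two bonds that the left-hand side lacks: C2-C8 and O3-C4. Gone are the triple bonds between C2 and N5 and between C8 and C4; these atom pairs stand as ring bonds on the right-hand side, and the formal charges are gone as well. The one group that is changed is the aryl group, which on both sides of each reaction is bonded directly to C2, an atom whose bonds change. In the 4-fluorophenyl member, fluorine stands on the ring carbon opposite the one attached to C2. In the 2-chlorophenyl member, chlorine stands on the ring carbon next to the one attached to C2.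

A difference of 1.0 kcal/mol or less is too close to call; above that, the lower reaction energy is the more negative or less positive one; either member's reaction energy is a difference between the separate, relaxed molecules of the two sides: right-hand side less left-hand side; the reaction energies compared are electronic ones, for the gas phase; the four numbers rest on the structures optimised at B3LYP-D3(BJ)/def2-SVP.

The reaction energies at M06-2X/def2-TZVP are -84.2 kcal/mol (the 4-fluorophenyl member) and -82.2 kcal/mol (the 2-chlorophenyl member); the 4-fluorophenyl member's reaction energy is the lower of the two, by 2.0 kcal/mol.

At ωB97M-V/def2-TZVP the 4-fluorophenyl member shows a reaction energy of -88.9 kcal/mol, the 2-chlorophenyl member one of -87.2 kcal/mol; the two differ by 1.7 kcal/mol, with the 4-fluorophenyl member the lower.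

The 2-chlorophenyl member's reaction energy less the 4-fluorophenyl member's equals the energy of an exchange on paper, in which the 2-chlorophenyl member's reaction runs forwards and the 4-fluorophenyl member's backwards.

On going from M06-2X/def2-TZVP to ωB97M-V/def2-TZVP the reaction energy of the 4-fluorophenyl member shifts by -4.7 kcal/mol, the one of the 2-chlorophenyl member by -5.0 kcal/mol; that takes the difference from +2.0 kcal/mol to +1.7 kcal/mol: a change of 0.3 kcal/mol.

For this class the count runs over 245 pairs, which draw on 172 reactions: 0.2 kcal/mol is the median size of a difference's change, 4.9 kcal/mol that of a reaction energy's shift; in eight pairs out of ten the change is 0.6 kcal/mol or less; of 154 pairs with a lower member at M06-2X/def2-TZVP, that member is still the lower at ωB97M-V/def2-TZVP in 141, the other one in none, and the call is too close in 13; this pair is one of the pairs counted for the class.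

If a pair is a new one of this class, no correction is applied: the difference at M06-2X/def2-TZVP is taken over at ωB97M-V/def2-TZVP, and eight times out of ten that misses by 0.6 kcal/mol or less; the lower member stays the lower in 141 of 154 pairs that can be ranked; a difference changes by 0.2 kcal/mol in the median, a reaction energy on its own shifts by 4.9 kcal/mol: at least twice as much; what is measured is the change of level, not the error of either level.

Carried over unchanged, this pair's difference would be off by 0.3 kcal/mol, within the 0.6 kcal/mol allowed; the 4-fluorophenyl member stays the lower member, at M06-2X/def2-TZVP and at ωB97M-V/def2-TZVP.

How often such an estimate holds was counted on some computed cases of the class; for further cases it may hold less often.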